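The groups on and next to the reacting atoms can be read straight off the drawing: `C[C:3]1([OH:5])CC[C:4](=[O:1])[C:8]1(C)C>>C[C:3](CC[C:4]([OH:1])=[C:8](C)C)=[O:5]`. This step is classed by the bonds that change in it: a hydrogen-oxygen bond forms, a carbon-carbon bond breaks, a hydrogen-oxygen bond breaks, a carbon-carbon single bond becomes a double bond, a carbon-oxygen single bond becomes a double bond and a carbon-oxygen double bond becomes a single bond; the other members are steps that start from one molecule, taken from two public data sets and computed anew, that share this pattern. For the class it counts which bonds change and which of them share an atom, nothing else in the molecule; no member has more than 10 non-hydrogen atoms.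

The starting molecule is a ketone built on a five-membered ring of carbon atoms. C4 is the ring carbonyl carbon, and O1 is its oxygen. C8 is the ring carbon bonded to C4 on one side and to C3 on the other, and it bears two methyl groups and no hydrogen. C3 bears a methyl group and a hydroxyl group, whose oxygen is O5 and whose hydrogen is H5. Two methylene groups complete the ring between C3 and C4. H5 is the only hydrogen on either oxygen, and the two oxygens stand on the two carbons bonded to C8.

In this step C3-C8 breaks, and the five-membered ring is open. O5-H5 breaks and O1-H5 forms, which takes H5 from the oxygen on C3 to the oxygen on C4. C3-O5 rises to a double bond. C8-C4 rises to a double bond, and C4-O1 drops to a single bond. At the saddle point the reacting atoms form a ring of six atoms: O1, H5, O5, C3, C8 and C4. The product is an open chain. C3 now bears a ketone oxygen, a methyl group and one methylene group; C4 bears a hydroxyl group and the other methylene group and is doubly bonded to C8, which bears two methyl groups.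

One level throughout, B3LYP-D3(BJ)/def2-SVP, gas phase, geometries and harmonic frequencies included; in this class one molecule passes through the saddle point; each barrier is taken from the minimum at the reactant end of the path. The energy that vibrations keep at absolute zero, the zero-point energy, differs between starting point and saddle point: that difference is added to the electronic barrier. This step's barrier goes from 36.3 kcal/mol in electronic energy to 32.8 kcal/mol with zero-point energy: by -3.5 kcal/mol. 31 of this class's steps give a median correction of -3.7 kcal/mol; their middle four fifths span -4.4 kcal/mol to -2.2 kcal/mol; the step told here lies inside that range. An estimate for a further step of the class: its electronic barrier with 3.7 kcal/mol taken off, give or take 1.5 kcal/mol; at least four counted steps in five bear that out. On this step the rule predicts 32.6 kcal/mol, the calculation finds 32.8 kcal/mol, 0.2 kcal/mol away, inside the margin. B3LYP-D3(BJ)/def2-SVP puts this step's electronic barrier too low: on the same geometries ωB97M-V/def2-TZVP gives 44.9 kcal/mol.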